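If I keep one saddle point and change the level of theory, how far does the barrier differ?

Let's take it patiently, beginning with the bonds in `C[C@@:1]1(CC#N)[CH2:7][N:3]1[N:9]=O>>C[C:1](CC#N)=[CH2:7].O=[N+:9]=[N-:3]`. C1-N3 and C7-N3 have to break, and no new bond joins atoms that were apart. C1-C7 rises to a double bond, and N3-N9 rises to a double bond. On the left, C1, C7 and N3 make up a three-membered ring. C1 carries a methyl group and a methylene that leads to the cyano group, while N3 carries the nitroso group through N9. On the right, the ring is gone: C1 and C7 belong to an alkene, and N9 stands in the middle of a separate small molecule, between N3 and the oxygen.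

As drawn, from left to right, this step is a cheletropic loss of nitrous oxide from an N-nitrosoaziridine.

The saddle point and the minima on both sides were optimised at B3LYP-D3(BJ)/def2-SVP, and each other level is a single point on those geometries. That leaves three questions. How high is the saddle point above the reactant? What does each other level give? And how far does each of those numbers lie from the one at the geometry's own level?

What follows is electronic energy at B3LYP-D3(BJ)/def2-SVP in the gas phase wherever nothing else is named, with each barrier counted from the reactant at its lowest located minimum. For this step the calculation gives a barrier of 24.5 kcal/mol in electronic energy above the reactant at its lowest located minimum at B3LYP-D3(BJ)/def2-SVP in the gas phase. The first single point supplies a barrier of 21.2 kcal/mol in electronic energy above the reactant at its lowest located minimum at B3LYP-D3(BJ)/def2-TZVP//B3LYP-D3(BJ)/def2-SVP in the gas phase. The second supplies a barrier of 29.5 kcal/mol in electronic energy above the reactant at its lowest located minimum at PBE0-D3(BJ)/def2-SVP//B3LYP-D3(BJ)/def2-SVP in the gas phase. Next stands a barrier of 30.7 kcal/mol in electronic energy above the reactant at its lowest located minimum at M06-2X/6-31G(d)//B3LYP-D3(BJ)/def2-SVP in the gas phase. The final single point yields a barrier of 28.4 kcal/mol in electronic energy above the reactant at its lowest located minimum at ωB97X-D/def2-TZVP//B3LYP-D3(BJ)/def2-SVP in the gas phase.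

Now for the two ends of the step, the alkene and its partner against the ring compound. The starting figure is a reaction energy of -23.2 kcal/mol in electronic energy between the separate, relaxed molecules of the two sides at B3LYP-D3(BJ)/def2-SVP in the gas phase. The first single point supplies a reaction energy of -28.8 kcal/mol in electronic energy between the separate, relaxed molecules of the two sides at B3LYP-D3(BJ)/def2-TZVP//B3LYP-D3(BJ)/def2-SVP in the gas phase. The second supplies a reaction energy of -17.0 kcal/mol in electronic energy between the separate, relaxed molecules of the two sides at PBE0-D3(BJ)/def2-SVP//B3LYP-D3(BJ)/def2-SVP in the gas phase. Next stands a reaction energy of -15.3 kcal/mol in electronic energy between the separate, relaxed molecules of the two sides at M06-2X/6-31G(d)//B3LYP-D3(BJ)/def2-SVP in the gas phase. The final single point yields a reaction energy of -23.9 kcal/mol in electronic energy between the separate, relaxed molecules of the two sides at ωB97X-D/def2-TZVP//B3LYP-D3(BJ)/def2-SVP in the gas phase.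

That leaves your question itself, so let's set each barrier against the one at the geometry's own level, keeping the same order. In electronic energy in the gas phase, the change from B3LYP-D3(BJ)/def2-SVP to B3LYP-D3(BJ)/def2-TZVP//B3LYP-D3(BJ)/def2-SVP lowers the barrier, counted from the reactant at its lowest located minimum, by 3.3 kcal/mol. Next, in electronic energy in the gas phase, the change from B3LYP-D3(BJ)/def2-SVP to PBE0-D3(BJ)/def2-SVP//B3LYP-D3(BJ)/def2-SVP raises the barrier, counted from the reactant at its lowest located minimum, by 5.0 kcal/mol. Then, in electronic energy in the gas phase, the change from B3LYP-D3(BJ)/def2-SVP to M06-2X/6-31G(d)//B3LYP-D3(BJ)/def2-SVP raises the barrier, counted from the reactant at its lowest located minimum, by 6.2 kcal/mol. Finally, in electronic energy in the gas phase, the change from B3LYP-D3(BJ)/def2-SVP to ωB97X-D/def2-TZVP//B3LYP-D3(BJ)/def2-SVP raises the barrier, counted from the reactant at its lowest located minimum, by 3.9 kcal/mol.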